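What can be read off the drawings before any energy is asked for? The diene `CO[C:8]1=[CH:4]C[CH:6]=[CH:1]1` is a five-membered ring, and its methoxy group sits on C8, next to the reacting end C4. The other reacting end, C6, is joined to C1. In the dienophile `[CH2:3]=[C:2](Br)C=O`, C2 bears both the bromine and the aldehyde group, while C3 is a plain methylene end. The product `CO[C:8]1=[CH:1][C@H:6]2C[C@@H:4]1[CH2:3][C@@:2]2(Br)C=O` shows what has to happen. C4-C3 forms and C6-C2 forms. C8-C1 rises to a double bond, while C4-C8, C1-C6 and C3-C2 each drop to a single bond. The reacting atoms close a ring of six atoms at the transition state, which is endo, with the dienophile s-cis.

How high should the climb be? The forecaster reasoned that the ring keeps the diene in its reactive shape, so that no conformational price would be paid. It reasoned that the methoxy group pushes electron density into the diene and that the aldehyde group and the bromine polarise C2. The forecaster concluded that the two partners were well paired and that the barrier should lie below that of an unactivated case. For the reaction energy, the forecaster argued that two pi bonds are exchanged for two sigma bonds, and it expected a strongly exothermic step.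

Before any number can be weighed, its convention has to be known: energies are given in electronic energy at ωB97M-V/def2-TZVP//B3LYP-D3(BJ)/def2-SVP in the gas phase, unless something else is named, and a barrier is counted from the separated molecules. With that settled, the saddle point stands for a 6.0 kcal/mol barrier in electronic energy above the separated molecules at ωB97M-V/def2-TZVP//B3LYP-D3(BJ)/def2-SVP in the gas phase. Concerning the height, the blind forecast of 11.0 kcal/mol for the barrier in electronic energy above the separated molecules at ωB97M-V/def2-TZVP//B3LYP-D3(BJ)/def2-SVP in the gas phase lies 5.0 kcal/mol over the calculated value. The two sides of the step are separated by a -34.4 kcal/mol reaction energy in electronic energy between the separate, relaxed molecules of the two sides at ωB97M-V/def2-TZVP//B3LYP-D3(BJ)/def2-SVP in the gas phase. The blind forecast of -34.0 kcal/mol for the reaction energy in electronic energy between the separate, relaxed molecules of the two sides at ωB97M-V/def2-TZVP//B3LYP-D3(BJ)/def2-SVP in the gas phase lies 0.4 kcal/mol over the calculated value and counts as a hit.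

From where else can the same saddle point be counted? The two partners form a complex, and from there the calculation finds an 8.9 kcal/mol barrier in electronic energy above the complex of the two partners at ωB97M-V/def2-TZVP//B3LYP-D3(BJ)/def2-SVP in the gas phase.

What do other levels make of the same geometries? Side by side, on the geometries optimised at B3LYP-D3(BJ)/def2-SVP, the saddle point's and those of the minima on both sides, the barrier in electronic energy above the separated molecules in the gas phase comes to -2.4 kcal/mol at B3LYP-D3(BJ)/def2-SVP, -2.6 kcal/mol at B3LYP-D3(BJ)/6-31G(d), 5.2 kcal/mol at M06-2X/def2-TZVP and 6.0 kcal/mol at ωB97M-V/def2-TZVP. Against the level of the geometry itself, in electronic energy in the gas phase, the change from B3LYP-D3(BJ)/def2-SVP to M06-2X/def2-TZVP//B3LYP-D3(BJ)/def2-SVP raises the barrier, counted from the separated molecules, by 7.6 kcal/mol. For the other small basis, in electronic energy in the gas phase, the change from B3LYP-D3(BJ)/def2-SVP to B3LYP-D3(BJ)/6-31G(d)//B3LYP-D3(BJ)/def2-SVP moves the barrier, counted from the separated molecules, by 0.2 kcal/mol, which counts as about the same.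

What remains to be asked is the medium. For acetonitrile, going from the gas phase to the SMD (solvation model based on density) continuum model of acetonitrile at B3LYP-D3(BJ)/def2-SVP, in electronic energy, raises the barrier, counted from the separated molecules, by 2.5 kcal/mol. For toluene, going from the gas phase to the SMD (solvation model based on density) continuum model of toluene at B3LYP-D3(BJ)/def2-SVP, in electronic energy, raises the barrier, counted from the separated molecules, by 1.8 kcal/mol.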